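The 4-nitrophenyl member: `O=[N+]([O-])c1ccc(S[C:7]([O:1][CH2:8][CH:2]=[CH2:3])=[S:9])cc1>>O=[N+]([O-])c1ccc(S[C:7](=[O:1])[S:9][CH2:3][CH:2]=[CH2:8])cc1`

The 4-(methoxycarbonyl)phenyl member: `COC(=O)c1ccc(S[C:7]([O:1][CH2:8][CH:2]=[CH2:3])=[S:9])cc1>>COC(=O)c1ccc(S[C:7](=[O:1])[S:9][CH2:3][CH:2]=[CH2:8])cc1`

Taken from left to right as drawn, each of the two reactions is a [3,3] rearrangement of an O-allylic thiono compound to the S-allylic thiolo compound, drawn as one step.

The single change between the two structures is the group on the benzene ring: a nitro group in the 4-nitrophenyl member, a methoxycarbonyl group in the 4-(methoxycarbonyl)phenyl member. On the left-hand side of each reaction stands a compound in which C7 carries three atoms: the sulfur attached to the ring, S9 and O1. O1 bears the allylic chain through C8, and the chain runs on through C2 to C3. On the right-hand side stands an isomer of that compound, in which the chain is attached to S9 through C3. The right-hand side has the new bond S9-C3, and O1-C8 is gone. C7-O1 rises to a double bond, and S9-C7 drops to a single bond. Within the chain, C8-C2 rises to a double bond, and C2-C3 drops to a single bond. In both members and on both sides, the changed group stands on the ring carbon opposite the one that bears the sulfur, and that sulfur is bound to C7. The group stands on none of the atoms whose bonds change and next to none of them: the ring and the sulfur lie between it and C7.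

Two reaction energies within 1.0 kcal/mol of each other are too close to call; otherwise the more negative one is named as the lower; at neither level is a structure relaxed again: reactants and products stand as optimised at B3LYP-D3(BJ)/def2-SVP; only the level changes; the reaction energies stay electronic and in the gas phase; right-hand side less left-hand side, taken between the reactant and the product, each at its lowest located minimum: that is either member's reaction energy.

At B3LYP/def2-SVP the 4-nitrophenyl member shows a reaction energy of -14.6 kcal/mol, the 4-(methoxycarbonyl)phenyl member one of -13.6 kcal/mol: a difference of 1.0 kcal/mol, too close to call.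

Taken at B3LYP-D3(BJ)/def2-SVP, the reaction energy is -14.0 kcal/mol in the 4-nitrophenyl member's case and -12.4 kcal/mol in the 4-(methoxycarbonyl)phenyl member's: the 4-nitrophenyl member is lower in reaction energy by 1.6 kcal/mol.

The difference, the 4-(methoxycarbonyl)phenyl member's reaction energy less the 4-nitrophenyl member's, is what a formal exchange would cost or give: the 4-(methoxycarbonyl)phenyl member's reaction forwards together with the 4-nitrophenyl member's backwards.

The step from B3LYP/def2-SVP to B3LYP-D3(BJ)/def2-SVP changes the reaction energy of the 4-nitrophenyl member by +0.6 kcal/mol and that of the 4-(methoxycarbonyl)phenyl member by +1.2 kcal/mol: the difference goes from +1.0 kcal/mol to +1.6 kcal/mol, a change of 0.6 kcal/mol.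

For 155 counted pairs from 135 reactions of the class, one reaction energy shifts by 1.0 kcal/mol and a pair's difference by 1.2 kcal/mol (median sizes); in eight pairs out of ten the difference changes by 1.9 kcal/mol at most; a lower member can be named at B3LYP/def2-SVP in 84 pairs: at B3LYP-D3(BJ)/def2-SVP the same member is lower in 48, the other in 3, and the call is too close in 33; this pair is one of the pairs counted for the class.

In the case of one more pair from this class, no correction is applied: the difference at B3LYP/def2-SVP is taken over at B3LYP-D3(BJ)/def2-SVP, and eight times out of ten that misses by 1.9 kcal/mol or less; of the 84 ranked pairs the ranking survives in 48; here the difference is no steadier than a single reaction energy, whose median shift is 1.0 kcal/mol against 1.2 kcal/mol; the 1.9 kcal/mol reflects how the differences scatter, not how accurate either level is.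

This pair's own difference changes by 0.6 kcal/mol between the two settings, within the rule's 1.9 kcal/mol; and a ranking is possible at B3LYP-D3(BJ)/def2-SVP (the 4-nitrophenyl member lower) but not at B3LYP/def2-SVP.

How often such an estimate holds was counted on some computed cases of the class; for further cases it may hold less often.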